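`FC(F)(F)[C:7]#[N+:2][O-:8].CC[C:6](C(=O)OC)=[CH2:5]`

A trifluoromethyl group sits on C7 of the nitrile oxide, and an ethyl group and a methyl ester group sit on C6 of the alkene, in the reaction `FC(F)(F)[C:7]#[N+:2][O-:8].CC[C:6](C(=O)OC)=[CH2:5]>>CC[C@:6]1(C(=O)OC)[O:8][N:2]=[C:7](C(F)(F)F)[CH2:5]1`. In the nitrile oxide, C7 is joined to N2 by a triple bond and N2 is joined to O8 by a single bond, with a formal plus charge on N2 and a formal minus charge on O8. In the alkene, C5 is the methylene end of the double bond: it bears two hydrogens and no other group, while C6 at the other end bears both substituents.

Which atoms end up bonded to which? The product `CC[C@@:6]1(C(=O)OC)[CH2:5][C:7](C(F)(F)F)=[N:2][O:8]1` carries C7 bonded to C5 and O8 bonded to C6. So C7-C5 forms and O8-C6 forms: two bonds form, one at each end of the alkene's double bond and one at each end of the three-atom chain. C5-C6 drops to a single bond, and C7-N2 drops to a double bond.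

What does the product look like? Its five-membered ring runs O8, N2, C7, C5, C6 and back to O8. The trifluoromethyl group stays on C7, the carbon of the ring's double bond to N2, and C5 stands between C7 and C6 as a ring methylene. C6 now has four bonds to groups other than hydrogen: O8, C5, the ethyl group and the ester group. The product is drawn as one mirror form at this carbon.

What lies between the two sides? One saddle point, and at it the reacting atoms form a ring of five atoms.

How high does this saddle point stand? Energies are electronic, at B3LYP-D3(BJ)/def2-SVP; the barrier is counted from the complex of the two partners; each number in a solvent rests on single points at the gas-phase geometries and is set against the gas phase; 0.5 kcal/mol or less counts as about the same. For this step the calculation finds a barrier of 10.6 kcal/mol in the gas phase.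

For acetonitrile, the conductor-like model lowers the barrier by 0.9 kcal/mol; SMD lowers it by 0.8 kcal/mol. For toluene, the conductor-like model lowers the barrier by 0.5 kcal/mol; SMD lowers it by 0.1 kcal/mol: both count as about the same as in the gas phase. In the conductor-like model the barrier comes out about the same in acetonitrile and in toluene: 0.4 kcal/mol apart.

By charge is meant the IAO charge. The labelled atoms are C7, N2 and O8 of the nitrile oxide and C5 and C6 of the alkene; C7-C5 and O8-C6 form, C5-C6 drops to a single bond and C7-N2 drops to a double bond. Signs aside, the labelled atoms bear 0.17 e less charge at the transition state than at the reactant end of the path. Of every 100 steps computed alike whose labelled atoms bear over 0.10 e less charge, signs aside, at the transition state, acetonitrile in the conductor-like model lowers the barrier in 31, leaves it about the same in 36 and raises it in 33: this step is one of the 31 with the lower barrier; in SMD acetonitrile lowers this step's barrier.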